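The bonds at stake in `FC(F)(F)c1cccc([C:2]2=[CH:6][CH2:1][N:5]=[N:9][CH2:8]2)c1>>FC(F)(F)c1cccc([C:2]([CH:6]=[CH2:1])=[CH2:8])c1.[N:5]#[N:9]` are the two carbon-nitrogen single bonds of the ring, C1-N5 and C8-N9, and both break. No new connection between atoms appears anywhere in the drawing; every other change is a change of order along a bond already present. The reactant `FC(F)(F)c1cccc([C:2]2=[CH:6][CH2:1][N:5]=[N:9][CH2:8]2)c1` is a six-membered ring, and walking round it gives C2, C6, C1, N5, N9 and C8, then back to C2. C2 and C6 share the carbon-carbon double bond of the ring, and N5 and N9 share the nitrogen-nitrogen double bond. C2 carries the aryl ring, which bears a trifluoromethyl group in the meta position. C6 has one hydrogen, while C1 and C8 are methylene carbons with two hydrogens each.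

With C1-N5 and C8-N9 broken, the two nitrogens leave as `[N:5]#[N:9]`, and N9-N5 rises to a triple bond. The four carbons stay linked as a chain running C8, C2, C6, C1. In that chain C1-C6 rises to a double bond, C2-C8 rises to a double bond, and C6-C2 drops to a single bond. The product `[CH2:1]=[CH:6][C:2](=[CH2:8])c1cccc(C(F)(F)F)c1` is thus a diene with methylene ends at C1 and C8 and the aryl ring on C2. No hydrogen moves between atoms, and the aryl ring and its trifluoromethyl group stand outside the bonds that change. The drawn structures leave one quantity open: the height of the saddle point between the ring and the two fragments.

Energies are electronic, at B3LYP-D3(BJ)/def2-SVP; the barrier is counted from the minimum at the reactant end of the path; each number in a solvent rests on single points at the gas-phase geometries and is set against the gas phase; 0.5 kcal/mol or less counts as about the same. The calculation finds a barrier of 9.9 kcal/mol in the gas phase. In acetonitrile the conductor-like model raises the barrier by 2.0 kcal/mol and SMD raises it by 2.9 kcal/mol. In toluene the conductor-like model raises the barrier by 1.1 kcal/mol and SMD raises it by 1.7 kcal/mol. In the conductor-like model the barrier comes out 0.9 kcal/mol higher in acetonitrile than in toluene. By charge is meant the IAO charge. The labelled atoms are the carbons C1, C2, C6 and C8 and the nitrogens N5 and N9 of the ring as drawn, and at them C1-N5 and C8-N9 break while C1-C6, C2-C8, C6-C2 and N9-N5 change in bond order. At the transition state the labelled atoms bear about as much charge, signs aside, as at the reactant end of the path. Take 100 steps computed alike whose labelled atoms bear about as much charge, signs aside, at the transition state: acetonitrile in the conductor-like model lowers the barrier in 54 of them, leaves it about the same in 33 and raises it in 13; this step is among the 13 with the higher barrier; in SMD acetonitrile raises this step's barrier.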